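Draw the two nitrile sulfides side by side, `FC(F)(F)[C:2]#[N+:4][S-:3]` and `C[C:2]#[N+:4][S-:3]`, and the difference sits at one spot. Both have the chain C2, N4, S3 with sulfur at the end; C2 carries a trifluoromethyl group in one member and a methyl group in the other. The alkene is the same in both, `[CH2:8]=[C:6](C)c1cccnc1`: C6 holds a methyl group and a pyridyl ring, and C8 is the methylene end. The changed group stands directly on C2, an atom that gains a bond. C2-C6 forms and S3-C8 forms in the same step, while C6-C8 drops to a single bond and C2-N4 drops from a triple to a double bond. Each product holds a five-membered ring.

The forecaster pictured the alkene as the donor and the dipole as the acceptor through its empty orbital. It reasoned that a methyl group on C2 would slightly raise that orbital and that a trifluoromethyl group would pull it down. The forecaster thought that the trifluoromethyl group would also make C2 more electrophilic toward C6. The forecaster reasoned that the size of that group would eat part of this gain next to the quaternary C6. The forecaster expected the trifluoromethyl member to have the lower barrier and guessed a size for the gap.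

What follows is electronic energy at ωB97M-V/def2-TZVP on geometries from B3LYP-D3(BJ)/def2-SVP in the gas phase wherever nothing else is named, with each barrier counted from the separated molecules. The blind forecast that the trifluoromethyl member would have the lower barrier holds: the barrier in electronic energy above the separated molecules at ωB97M-V/def2-TZVP//B3LYP-D3(BJ)/def2-SVP in the gas phase for the methyl member, 8.6 kcal/mol, is higher than that for the trifluoromethyl member, 5.8 kcal/mol. In the calculation, the barrier in electronic energy above the separated molecules at ωB97M-V/def2-TZVP//B3LYP-D3(BJ)/def2-SVP in the gas phase of the trifluoromethyl member lies 2.8 kcal/mol below that of the methyl member. The blind forecast of 2.0 kcal/mol for the gap by which the trifluoromethyl member would lie below the other, both barriers taken in electronic energy above the separated molecules at ωB97M-V/def2-TZVP//B3LYP-D3(BJ)/def2-SVP in the gas phase, came out 0.8 kcal/mol too small, which counts as a hit.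

Now the transition states, one bond at a time. The charges are IAO charges and the bond orders are of Wiberg's kind, in the IAO basis, at B3LYP-D3(BJ)/def2-SVP. The transition state is early in both members. Start with C2-C6, the new bond at the changed carbon, and with the methylene end. The two members are about the same in the share of its change in bond order that C2-C6 has made and the charge on C8, all at the transition state. The other new bond is S3-C8. The share of its change in bond order that S3-C8 has made at the transition state of the trifluoromethyl member, 28%, is smaller than that at the transition state of the methyl member, 34%. At the transition state of the trifluoromethyl member, S3-C8 and C2-C6 are about equally far along.

Both members end in the closed ring. The reaction energy in electronic energy between the separate, relaxed molecules of the two sides at ωB97M-V/def2-TZVP//B3LYP-D3(BJ)/def2-SVP in the gas phase for the methyl member, -47.7 kcal/mol, is higher than that for the trifluoromethyl member, -59.2 kcal/mol.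

Back at the transition states, the reacting atoms carry charges worth setting side by side. At C2, the charge on C2 at the transition state of the methyl member, 0.13 e, is more positive than that at the transition state of the trifluoromethyl member, 0.02 e. At C6, the charge on C6 at the transition state of the trifluoromethyl member, 0.01 e, is more positive than that at the transition state of the methyl member, -0.03 e. At the sulfur end, the charge on S3 at the transition state of the methyl member, 0.04 e, is more negative than that at the transition state of the trifluoromethyl member, 0.11 e.

Does the charge on S3 go along with the barrier here?

In this pair the lower barrier in electronic energy above the separated molecules at ωB97M-V/def2-TZVP//B3LYP-D3(BJ)/def2-SVP in the gas phase goes with the more positive charge on S3 at the transition state.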